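`Fc1cccc([C@@H:3]2[CH:7]=[CH:9][CH2:1]2)c1>>Fc1cccc(/[CH:3]=[CH:7]/[CH:9]=[CH2:1])c1`

`c1ccc(C[C@H:3]2[CH:7]=[CH:9][CH2:1]2)cc1>>c1ccc(C/[CH:3]=[CH:7]/[CH:9]=[CH2:1])cc1`

The two reactions shown share their class: either one, taken from left to right as drawn, is an electrocyclic ring opening of a cyclobutene.

The 3-fluorophenyl member and the benzyl member share the same four reacting carbon atoms, and these carry the same labels in both. On the left-hand side of each reaction stands a four-membered ring with one double bond and one group on a ring carbon. In that ring, C3 bears the group, C7 and C9 are the doubly bonded pair, and C1 is the methylene carbon bonded to C3. On the right-hand side of each stands an open-chain diene with C1 as its terminal methylene. C3-C1 breaks, C3-C7 rises to a double bond, C9-C1 rises to a double bond, and C7-C9 drops to a single bond. The group that is changed sits on C3, an atom whose bonds change, on both sides of each reaction. In the 3-fluorophenyl member, a ring carbon of the group is bonded directly to C3, and the fluorine stands meta to that carbon. In the benzyl member, the methylene carbon of the group is bonded directly to C3, and the phenyl ring stands on that methylene, next to an atom whose bonds change.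

Which member has the lower, that is the more negative, reaction energy is said only for differences above 1.0 kcal/mol; structures are not part of the comparison: reactants and products are the gas-phase ones in both media; what is compared throughout is the electronic reaction energy at B3LYP-D3(BJ)/def2-SVP; a reaction energy is, for both members, the difference between the reactant and the product, each at its lowest located minimum, left-hand side subtracted from right-hand side.

In the gas phase the reaction energy of the 3-fluorophenyl member is -16.9 kcal/mol and that of the benzyl member -12.9 kcal/mol; the 3-fluorophenyl member's reaction energy is the lower of the two, by 4.0 kcal/mol.

The reaction energies in a conductor-like polarizable continuum model of toluene are -17.4 kcal/mol (the 3-fluorophenyl member) and -13.4 kcal/mol (the benzyl member): a difference of 4.0 kcal/mol, and the 3-fluorophenyl member lies lower.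

The difference, the benzyl member's reaction energy less the 3-fluorophenyl member's, is itself a reaction energy: that of a formal exchange, the benzyl member's reaction run forwards and the 3-fluorophenyl member's run backwards.

Between the gas phase and the conductor-like model of toluene the shifts in reaction energy are -0.5 kcal/mol for the 3-fluorophenyl member, -0.5 kcal/mol for the benzyl member; the difference is +4.0 kcal/mol both times: unchanged to the tenth.

From 120 reactions of this class 177 pairs were formed and counted: 0.2 kcal/mol is the median size of a difference's change, 0.4 kcal/mol that of a reaction energy's shift; in eight pairs out of ten the change is 0.4 kcal/mol or less; a lower member is named in the gas phase in 114 pairs; in the conductor-like model of toluene that member stays lower in 108, gives way in none, and the call is too close in 6; this pair was itself counted for the class.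

In the case of one more pair from this class, the difference in the gas phase is kept as the estimate in the conductor-like model of toluene, with 0.4 kcal/mol either way covering eight cases out of ten; the ranking is kept in 108 of 114 ranked pairs; a difference changes by 0.2 kcal/mol in the median, a reaction energy on its own shifts by 0.4 kcal/mol: at least twice as much; the counts compare one setting with the other and give no verdict on the continuum model.

In this pair the difference is the same to the tenth at both settings, within the rule's 0.4 kcal/mol; and the 3-fluorophenyl member keeps the lower reaction energy from the gas phase to the conductor-like model of toluene.

How often such an estimate holds was counted on some computed cases of the class; for further cases it may hold less often.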